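How does this ring come open, and how high is the climb on the way?

Good question. Start with the drawing itself, atom by atom, with the step written out in full: `CC[C@@H:5]1[C:4](=O)[C:1](OC)=[C:6]1OC>>CC/[CH:5]=[C:6](\OC)[C:1](OC)=[C:4]=O`.

Read the left side of the arrow. The reactant holds a ring of four carbon atoms. C5 carries an ethyl group and one hydrogen. One neighbour of C5 is C4, which carries the carbonyl oxygen, and the other neighbour is C6, which carries a methoxy group. C1 is bonded to both C4 and C6 and carries the second methoxy group. The ring double bond joins C1 and C6.

Now read the right side. The ring is gone. C5 and C6 are joined by a double bond, and C1 and C4 are joined by a double bond, with the oxygen still on C4. The ethyl group stays on C5 and each methoxy group stays on its carbon. Both sides hold the same atoms. C4-C5 breaks. C4-C1 rises to a double bond, C6-C5 rises to a double bond, and C1-C6 drops to a single bond. Keep those four changes in mind.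

As drawn, from left to right, this step is an electrocyclic ring opening of a cyclobutenone to a vinylketene.

Now ask what one would expect from these structures alone. The forecaster reasoned that release of the four-membered ring would be the main driving force. It thought that the ketene would be a relatively high-energy product, and it expected that to keep the barrier up. The forecaster expected the methoxy group on C6 to stabilise the breaking bond as a strong donor. It expected the methoxy group on C1 to help as well. The forecaster concluded that the barrier should come out somewhat below that of the plain cyclobutenone.

The forecaster reasoned that C4-C5 would have to stretch and the ring would have to twist before the new double bonds gained much bonding. It expected a product without strong stabilisation, and it concluded that the transition state would be central. The forecaster pictured one transition state with one continuous geometric change, and it inferred that the path would run in one stage.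

Now turn to the calculation and follow the molecule from the reactant end. The level is B3LYP-D3(BJ)/def2-SVP in the gas phase and the energies are given in electronic energy, unless something else is named; a barrier is counted from the minimum at the reactant end of the path. By bond order is meant the Wiberg bond order in the IAO basis.

The bond to keep your eye on is C4-C5, the one that has to break. Look at its length and its bond order near the start of the stretch. 3% into the stretch of the path in which the bonds change, the electronic energy at B3LYP-D3(BJ)/def2-SVP in the gas phase stands at 11.6 kcal/mol above the minimum at the reactant end of the path; C4-C5 is 1.64 Å long (bond order 0.85).

Where along this stretch does the transition state lie? The transition state comes at 51% of the stretch of the path in which the bonds change.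

How high does it stand? The climb to it comes out as a barrier in electronic energy above the minimum at the reactant end of the path at B3LYP-D3(BJ)/def2-SVP in the gas phase that comes to 27.3 kcal/mol. Beside it stands a barrier in electronic energy above the minimum at the reactant end of the path at ωB97M-V/def2-TZVP//B3LYP-D3(BJ)/def2-SVP in the gas phase that comes to 31.1 kcal/mol. On the height, the blind forecast of 26.0 kcal/mol for the barrier in electronic energy above the minimum at the reactant end of the path at B3LYP-D3(BJ)/def2-SVP in the gas phase lies 1.3 kcal/mol under the calculated value and counts as a hit.

Now return to the breaking bond. At which point of the stretch has it reached the midway mark of its change? C4-C5 is half changed at 43% of the stretch of the path in which the bonds change.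

Then take the length and the bond order of the same bond once more, right beside the transition state. 50% into the stretch of the path in which the bonds change, the electronic energy at B3LYP-D3(BJ)/def2-SVP in the gas phase stands at 27.3 kcal/mol above the minimum at the reactant end of the path; C4-C5 is 2.22 Å long (bond order 0.36). At 50% of that stretch the path is not yet at its end: the energy there lies 9.0 kcal/mol above the minimum at the product end of the path. The calculation gives a reaction energy of 18.3 kcal/mol in electronic energy between the minima at the two ends of the path at B3LYP-D3(BJ)/def2-SVP in the gas phase.

How far along, judged by the bonds, is the transition state? The blind forecast that the transition state would be central does not hold: judged by how far the bond changes have come, the transition state is late.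

And the shape of the path as a whole? The forecast that the path would run in one stage holds: the path runs in one stage.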